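`CC(C)C/[C:5](=[CH:1]/[O:4][C:8](C)=O)[C:3](C)=[O:2]>>CC(C)C/[C:5]([CH:1]=[O:4])=[C:3](\C)[O:2][C:8](C)=O`

`C[C:8](=O)[O:4]/[CH:1]=[C:5](/C1CCCC1)[C:3](C)=[O:2]>>C[C:8](=O)[O:2]/[C:3](C)=[C:5](/C1CCCC1)[CH:1]=[O:4]`

The two reactions shown share their class: either one, taken from left to right as drawn, is a 1,5-shift of an acyl group between the two oxygens of an enol ester of a 1,3-dicarbonyl compound.

The single change between the two structures is the group on C5: an isobutyl group in the isobutyl member, a cyclopentyl group in the cyclopentyl member. On the left-hand side of each reaction stands an enol ester: C5 is double-bonded to C1, C1 carries O4, O4 carries the acyl carbon C8, and C5 also bears the ketone carbon C3, which is double-bonded to O2. On the right-hand side stands another enol ester: C8 is bonded to O2, C3 is double-bonded to C5, and C1 is an aldehyde carbon, double-bonded to O4. In both reactions the O2-C8 bond forms and the O4-C8 bond breaks. C3-C5 and C1-O4 each rise to a double bond; O2-C3 and C5-C1 each drop to a single bond. The changed group is bonded to C5 on both sides, through its methylene end in the isobutyl member and through a carbon of its five-membered ring in the cyclopentyl member. It stands on an atom whose bonds change, next to C1 and C3, and further off from O2, O4 and C8.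

Two reaction energies within 1.0 kcal/mol of each other are too close to call; otherwise the more negative one is named as the lower; structures are not part of the comparison: reactants and products are the gas-phase ones in both media; neither the kind of energy nor the level changes: each number is an electronic reaction energy at B3LYP-D3(BJ)/def2-SVP; right-hand side less left-hand side, taken between the reactant and the product, each at its lowest located minimum: that is either member's reaction energy.

In the gas phase the isobutyl member shows a reaction energy of 3.1 kcal/mol, the cyclopentyl member one of 5.5 kcal/mol, so that the isobutyl member lies 2.4 kcal/mol lower.

The isobutyl member's reaction energy in a conductor-like polarizable continuum model of toluene amounts to 3.4 kcal/mol, the cyclopentyl member's to 5.3 kcal/mol; the isobutyl member's reaction energy is the lower of the two, by 1.9 kcal/mol.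

On paper, the cyclopentyl member's reaction forwards and the isobutyl member's backwards add up to an exchange, whose energy is the cyclopentyl member's reaction energy less the isobutyl member's.

The shifts from the gas phase to the conductor-like model of toluene are +0.3 kcal/mol (the isobutyl member) and -0.2 kcal/mol (the cyclopentyl member); with its sign, the difference is +2.4 kcal/mol before and +1.9 kcal/mol after the change, 0.5 kcal/mol apart.

For this class the count runs over 292 pairs, which draw on 222 reactions: one reaction energy shifts by 0.1 kcal/mol and a pair's difference by 0.2 kcal/mol (median sizes); in eight pairs out of ten the difference changes by 0.4 kcal/mol at most; of 76 pairs with a lower member in the gas phase, that member is still the lower in the conductor-like model of toluene in 63, the other one in none, and the call is too close in 13; that count includes this pair.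

Given a further pair from this class, the difference in the gas phase is kept as the estimate in the conductor-like model of toluene, with 0.4 kcal/mol either way covering eight cases out of ten; the lower member stays the lower in 63 of 76 pairs that can be ranked; for a single reaction energy the median shift, 0.1 kcal/mol, is not above the 0.2 kcal/mol by which a difference changes; the 0.4 kcal/mol reflects how the differences scatter, not how accurate the continuum model is.

This pair's own difference changes by 0.5 kcal/mol between the two settings, outside the rule's 0.4 kcal/mol; the ranking is the same both times: the isobutyl member lies lower in the gas phase and in the conductor-like model of toluene.

How often such an estimate holds was counted on some computed cases of the class; for further cases it may hold less often.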